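In `CC(C)[C:8]#[N+:3][O-:2]` the carbon C8 carries an isopropyl group and is drawn with a triple bond to N3, which bears a formal positive charge; O2 on N3 bears the formal negative charge. In `C/[CH:1]=[CH:6]/[N+](=O)[O-]` the alkene carbon C1 carries a methyl group and its neighbour C6 carries a nitro group. The product `CC(C)[C:8]1=[N:3][O:2][C@H:6]([N+](=O)[O-])[C@H:1]1C` is a ring of five atoms as drawn, in which C8 is joined to C1 and O2 to C6. Two new bonds are therefore needed: C8-C1 forms and O2-C6 forms. As drawn, C8-N3 drops to a double bond and C1-C6 drops to a single bond. At the saddle point the reacting atoms form a ring of five atoms. That saddle point and the minima on both sides were optimised at B3LYP-D3(BJ)/def2-SVP in the gas phase, and every other level named below is a single point on those structures.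

How high is the barrier of this one step, and how far does the number differ from one level to another? A convention comes before any energy: unless something else is named, an energy here is an electronic energy at B3LYP-D3(BJ)/def2-SVP in the gas phase, and a barrier is counted from the separated molecules. For the climb itself, with the saddle point and the minima on both sides kept as optimised at B3LYP-D3(BJ)/def2-SVP, the barrier in electronic energy above the separated molecules in the gas phase comes to 7.2 kcal/mol at B3LYP-D3(BJ)/def2-SVP, 15.4 kcal/mol at B3LYP/def2-SVP, 6.2 kcal/mol at B3LYP-D3(BJ)/6-31G(d), 11.1 kcal/mol at M06-2X/6-31G(d), 15.3 kcal/mol at M06-2X/def2-TZVP and 10.9 kcal/mol at ωB97X-D/def2-SVP.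

How does the reaction energy come out at these levels? The geometry's own level yields a -42.1 kcal/mol reaction energy in electronic energy between the separate, relaxed molecules of the two sides at B3LYP-D3(BJ)/def2-SVP in the gas phase. The second entry is a -34.2 kcal/mol reaction energy in electronic energy between the separate, relaxed molecules of the two sides at B3LYP/def2-SVP//B3LYP-D3(BJ)/def2-SVP in the gas phase. The third entry is a -44.8 kcal/mol reaction energy in electronic energy between the separate, relaxed molecules of the two sides at B3LYP-D3(BJ)/6-31G(d)//B3LYP-D3(BJ)/def2-SVP in the gas phase. The next two entries are a -51.4 kcal/mol reaction energy in electronic energy between the separate, relaxed molecules of the two sides at M06-2X/6-31G(d)//B3LYP-D3(BJ)/def2-SVP in the gas phase and a -44.6 kcal/mol reaction energy in electronic energy between the separate, relaxed molecules of the two sides at M06-2X/def2-TZVP//B3LYP-D3(BJ)/def2-SVP in the gas phase. The remaining single point returns a -48.7 kcal/mol reaction energy in electronic energy between the separate, relaxed molecules of the two sides at ωB97X-D/def2-SVP//B3LYP-D3(BJ)/def2-SVP in the gas phase.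

What remains is each shift of the barrier against the geometry's own level, in the same order. Going from B3LYP-D3(BJ)/def2-SVP to B3LYP/def2-SVP//B3LYP-D3(BJ)/def2-SVP, in electronic energy in the gas phase, raises the barrier, counted from the separated molecules, by 8.2 kcal/mol. Going from B3LYP-D3(BJ)/def2-SVP to B3LYP-D3(BJ)/6-31G(d)//B3LYP-D3(BJ)/def2-SVP, in electronic energy in the gas phase, moves the barrier, counted from the separated molecules, by 1.0 kcal/mol, which counts as about the same. Going from B3LYP-D3(BJ)/def2-SVP to M06-2X/6-31G(d)//B3LYP-D3(BJ)/def2-SVP, in electronic energy in the gas phase, raises the barrier, counted from the separated molecules, by 3.9 kcal/mol. Going from B3LYP-D3(BJ)/def2-SVP to M06-2X/def2-TZVP//B3LYP-D3(BJ)/def2-SVP, in electronic energy in the gas phase, raises the barrier, counted from the separated molecules, by 8.2 kcal/mol. Going from B3LYP-D3(BJ)/def2-SVP to ωB97X-D/def2-SVP//B3LYP-D3(BJ)/def2-SVP, in electronic energy in the gas phase, raises the barrier, counted from the separated molecules, by 3.7 kcal/mol.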